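`c1cc(-[c:4]2nc[cH:6][n:3][n:2]2)co1.Fc1ccccc1[C:7]#[CH:9]`

C4 of the ring in `c1cc(-[c:4]2nc[cH:6][n:3][n:2]2)co1` carries a furan ring and is bonded to N2 and to a further ring nitrogen. C6 of the same ring carries hydrogen and is bonded to N3, and N3 is bonded to N2. In `Fc1ccccc1[C:7]#[CH:9]`, C7 carries a phenyl ring with fluorine on the carbon beside the point of attachment, and C9 carries hydrogen.

The step as drawn is `c1cc(-[c:4]2nc[cH:6][n:3][n:2]2)co1.Fc1ccccc1[C:7]#[CH:9]>>Fc1ccccc1-[c:7]1[cH:6]cn[c:4](-c2ccoc2)[cH:9]1.[N:2]#[N:3]`. Two bonds form, C6-C7 and C4-C9, and two break, C6-N3 and N2-C4. N2 and N3 leave as `N#N`, and the remaining atoms make up `Fc1ccccc1-c1ccnc(-c2ccoc2)c1`.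

What kind of step is this, and what does the path do beyond the saddle point?

As drawn, from left to right, this step is a Diels-Alder reaction of a triazine or pyridazine with an alkyne in which dinitrogen leaves in the same kinetic step.

From the saddle point the path followed at this level leads down to the aromatic ring and dinitrogen and passes the bicyclic adduct's geometry without stopping at a minimum.

How high is that saddle point? Here the level is ωB97M-V/def2-TZVP//B3LYP-D3(BJ)/def2-SVP in the gas phase, energies are told in electronic energy and a barrier is measured from the separated molecules, save where something else is named. The calculation assigns the step a barrier of 23.8 kcal/mol in electronic energy above the separated molecules at ωB97M-V/def2-TZVP//B3LYP-D3(BJ)/def2-SVP in the gas phase.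

Are the separated molecules the one possible starting point? The two partners also form a complex at the reactant end of the path. That minimum gives the step a barrier of 30.1 kcal/mol in electronic energy above the complex of the two partners at ωB97M-V/def2-TZVP//B3LYP-D3(BJ)/def2-SVP in the gas phase.

How far apart do the two zeros lie? Counted from the complex of the two partners the barrier in electronic energy at B3LYP-D3(BJ)/def2-SVP in the gas phase is 8.5 kcal/mol higher than counted from the separated molecules. The depth of the complex is no sharp number here: in a double-zeta basis close partners borrow each other's basis functions, and that lowers both the complex and the transition state by a few kcal/mol against the separated molecules.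

What happens to the number when the geometries stay and the method changes? Level after level on the same structures (the saddle point and the minima on both sides, from B3LYP-D3(BJ)/def2-SVP), the barrier in electronic energy above the separated molecules in the gas phase reads 21.4 kcal/mol at B3LYP-D3(BJ)/def2-SVP, 21.5 kcal/mol at M06-2X/6-31G(d), 25.0 kcal/mol at M06-2X/def2-TZVP, 25.3 kcal/mol at ωB97X-D/6-311+G(d,p) and 23.8 kcal/mol at ωB97M-V/def2-TZVP.

How does each of three levels compare with the level of the geometries? Keeping the functional of the first comparison in view, in electronic energy in the gas phase, the change from B3LYP-D3(BJ)/def2-SVP to M06-2X/6-31G(d)//B3LYP-D3(BJ)/def2-SVP moves the barrier, counted from the separated molecules, by 0.1 kcal/mol: the two values count as about the same. With the other basis set for that functional, in electronic energy in the gas phase, the change from B3LYP-D3(BJ)/def2-SVP to M06-2X/def2-TZVP//B3LYP-D3(BJ)/def2-SVP raises the barrier, counted from the separated molecules, by 3.6 kcal/mol. Turning to a different functional, in electronic energy in the gas phase, the change from B3LYP-D3(BJ)/def2-SVP to ωB97X-D/6-311+G(d,p)//B3LYP-D3(BJ)/def2-SVP raises the barrier, counted from the separated molecules, by 3.9 kcal/mol.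

Does a surrounding medium change the count? For the polar medium, the barrier, counted from the separated molecules, rises by 1.6 kcal/mol on the way from the gas phase into a conductor-like polarizable continuum model of acetonitrile, at B3LYP-D3(BJ)/def2-SVP, in electronic energy. Its second model gives a value of its own: the barrier, counted from the separated molecules, rises by 2.9 kcal/mol on the way from the gas phase into the SMD (solvation model based on density) continuum model of acetonitrile, at B3LYP-D3(BJ)/def2-SVP, in electronic energy. For the other medium, the barrier, counted from the separated molecules, moves by 0.9 kcal/mol on the way from the gas phase into a conductor-like polarizable continuum model of toluene, at B3LYP-D3(BJ)/def2-SVP, in electronic energy: the two values count as about the same. Its second model also has an entry: the barrier, counted from the separated molecules, rises by 2.8 kcal/mol on the way from the gas phase into the SMD (solvation model based on density) continuum model of toluene, at B3LYP-D3(BJ)/def2-SVP, in electronic energy.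

Where does the step lead?

The step has a reaction energy that comes to -91.2 kcal/mol in electronic energy between the minima at the two ends of the path at B3LYP-D3(BJ)/def2-SVP in the gas phase.

The path has a reaction energy that comes to -95.4 kcal/mol in electronic energy between the minima at the two ends of the path at ωB97M-V/def2-TZVP//B3LYP-D3(BJ)/def2-SVP in the gas phase.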